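`N#Cc1cccc(/[C:6](=[CH:9]/[CH:3]=[CH2:2])[CH:4]=[CH2:7])c1>>N#Cc1cccc([C:6]2=[CH:4][CH2:7][CH2:2][CH:3]=[CH:9]2)c1`

`C[Si](C)(C)C/[C:6](=[CH:9]/[CH:3]=[CH2:2])[CH:4]=[CH2:7]>>C[Si](C)(C)C[C:6]1=[CH:4][CH2:7][CH2:2][CH:3]=[CH:9]1`

The two reactions shown share their class: either one, taken from left to right as drawn, is a 6 pi electrocyclic ring closure.

One group is changed between the two structures: on C6 the 3-cyanophenyl member carries a 3-cyanophenyl ring, the (trimethylsilyl)methyl member a (trimethylsilyl)methyl group, bound to C6 through its methylene carbon. The left-hand side of each reaction is one open-chain molecule, its backbone running C2, C3, C9, C6, C4, C7, with methylene ends at C2 and C7 and double bonds at C2-C3, C9-C6 and C4-C7. The right-hand side is again one molecule, now holding a six-membered carbon ring with two double bonds in it. In both members C2-C7 forms and joins the two chain ends, so the ring closes. No link of the chain is lost outright. C2-C3, C9-C6 and C4-C7 each drops to a single bond. C3-C9 and C6-C4 each rises to a double bond, and these two are the double bonds of the ring. On both sides the changed group sits directly on C6, an atom whose bonds to C9 and C4 both change. C6 is separated from C7 by C4 alone, and it is no end of C2-C7.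

Neither the kind of energy nor the medium changes: each number is an electronic reaction energy in the gas phase; the same structures, those optimised at B3LYP-D3(BJ)/def2-SVP, are used at both levels; right-hand side less left-hand side, taken between the reactant and the product, each at its lowest located minimum: that is either member's reaction energy; a difference of 1.0 kcal/mol or less is too close to call; above that, the lower reaction energy is the more negative or less positive one. At M06-2X/def2-TZVP the 3-cyanophenyl member shows a reaction energy of -19.4 kcal/mol, the (trimethylsilyl)methyl member one of -18.1 kcal/mol; the difference comes to 1.3 kcal/mol, and the lower value belongs to the 3-cyanophenyl member. The reaction energies at ωB97M-V/def2-TZVP are -21.0 kcal/mol (the 3-cyanophenyl member) and -20.2 kcal/mol (the (trimethylsilyl)methyl member); neither is named as the lower, since 0.8 kcal/mol is too close to call. On paper, the (trimethylsilyl)methyl member's reaction forwards and the 3-cyanophenyl member's backwards add up to an exchange, whose energy is the (trimethylsilyl)methyl member's reaction energy less the 3-cyanophenyl member's. From M06-2X/def2-TZVP to ωB97M-V/def2-TZVP, -1.6 kcal/mol is the shift of the 3-cyanophenyl member's reaction energy and -2.1 kcal/mol that of the (trimethylsilyl)methyl member's; the difference was +1.3 kcal/mol and becomes +0.8 kcal/mol: a change of 0.5 kcal/mol. In this class, where 108 pairs of 88 reactions are counted, signs aside, the median is 1.6 kcal/mol for a reaction energy's shift and 0.3 kcal/mol for a difference's change, and 0.5 kcal/mol bounds the change in eight pairs out of ten; ranking is possible at M06-2X/def2-TZVP for 57 pairs: at ωB97M-V/def2-TZVP the ranking comes out the same in 46, opposite in none, too close to call in 11; this pair was itself counted. If a further pair from the class is to be judged, the difference at M06-2X/def2-TZVP serves as the estimate at ωB97M-V/def2-TZVP, to within 0.5 kcal/mol eight times out of ten; the ranking is kept in 46 of 57 ranked pairs; the 0.3 kcal/mol of a difference compares with 1.6 kcal/mol for a reaction energy on its own: at least double; the 0.5 kcal/mol reflects how the differences scatter, not how accurate either level is. In this pair the difference changes by 0.5 kcal/mol, within the rule's 0.5 kcal/mol; the 3-cyanophenyl member lies lower at M06-2X/def2-TZVP, while at ωB97M-V/def2-TZVP no lower member can be named.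

How often such an estimate holds was counted on some computed cases of the class; for further cases it may hold less often.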